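`C[Si](C)(C)O[C:7]1=[CH:8][S:1][C@H:3]1C`

Does S1-C3 have to break, and what becomes of C7-C3, C8-C7 and S1-C8? You can read the answer off the reaction as drawn: `C[Si](C)(C)O[C:7]1=[CH:8][S:1][C@H:3]1C>>C[Si](C)(C)O/[C:7](=[CH:3]\C)[CH:8]=[S:1]`. The step drawn here, read from left to right, is a four-electron ring opening of a 2H-thiete. What is the starting molecule? It is a four-membered ring of S1, C3, C7 and C8: one sulfur and three carbons. S1 bears nothing beyond its two ring bonds. C3 is a stereocentre and carries a methyl group and a hydrogen. C7 carries a trimethylsilyloxy group, joined to the ring through its oxygen, and C8 carries a hydrogen. Where is the double bond of the ring? It lies between C7 and C8. Now take the changes one at a time. S1-C3 breaks, and nothing closes in its place. C8-C7 drops to a single bond. C7-C3 rises to a double bond. S1-C8 rises to a double bond. What is new in the product? It is an open chain: S1 is now the terminal sulfur of a thioaldehyde on C8, and C3 is now an alkene carbon. In this class one molecule passes through the saddle point; its barriers here are measured from the reactant at its lowest located minimum, at B3LYP-D3(BJ)/def2-SVP, on that level's own geometries and harmonic frequencies, the gas ideal at 1 atm, 298.15 K. Zero-point energy, thermal enthalpy and entropy all change on the way up; the first two changes, and minus the temperature times the third, make the electronic barrier a free energy of activation. In free energy the barrier of this step reads 21.2 kcal/mol, in electronic energy 22.9 kcal/mol: they differ by the correction, -1.7 kcal/mol. The entropy term alone comes to -0.3 kcal/mol: a single molecule keeps its translation and nearly all its rotation on the way to the saddle point. 106 steps counted for the class: a median correction of -1.2 kcal/mol, four in five between -1.9 kcal/mol and -0.5 kcal/mol; this step's correction lies inside that range. To estimate a further step of this class, take 1.2 kcal/mol off its electronic barrier and expect to be within 0.7 kcal/mol, as for at least four in five counted steps. The rule's answer for this step is 21.7 kcal/mol, the calculated barrier 21.2 kcal/mol; they part by 0.5 kcal/mol: inside the margin.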